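In the pyrone `O=c1o[cH:7][c:3](C(F)(F)F)[cH:8][cH:6]1`, C6 is bonded to the carbonyl carbon, C7 is bonded to the ring oxygen, and C3 carries the trifluoromethyl group. In the alkyne `CO[C:4]#[C:2]C`, C4 carries the methoxy group and C2 the methyl group. The step is drawn as `O=c1o[cH:7][c:3](C(F)(F)F)[cH:8][cH:6]1.CO[C:4]#[C:2]C>>CO[C:4]1=[C:2](C)[C@@H:7]2OC(=O)[C@H:6]1[CH:8]=[C:3]2C(F)(F)F`.

The step drawn here, read from left to right, is a Diels-Alder reaction of a 2-pyrone with an alkyne.

Two bonds form, C6-C4 and C7-C2, and a bicyclic lactone closes. In the drawing C8-C3 rises to a double bond, while C3-C7 and C6-C8 drop to single bonds and C4-C2 drops from a triple to a double bond.

What might these groups do to the two new bonds? From the structures one would expect an electron-poor diene, with the lactone carbonyl and the trifluoromethyl group both pulling density from the ring. The forecaster reasoned that C7 would be the electrophilic end of the diene and C6 the comparatively rich end. The methoxy group on C4 should polarize the alkyne the other way, so that C2 would be the nucleophilic carbon. The forecaster expected C7-C2 to form well ahead of C6-C4. With bonds that unequal, the path should run in two stages through a single saddle point, with C6-C4 closing only on the descent. The forecaster judged that the transition state would be central, with C7-C2 near the middle of its change and C6-C4 still to begin. The forecaster expected a barrier below what two unpolarized partners would need. It expected the lost ring conjugation of the pyrone to push the other way.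

Now the path, from the reactant end. The level is B3LYP-D3(BJ)/def2-SVP in the gas phase and the energies are given in electronic energy, unless something else is named; a barrier is counted from the complex of the two partners. By bond order is meant the Wiberg bond order in the IAO basis. The atoms to watch are C6, C4, C7 and C2: 3% into the stretch of the path in which the bonds change, the electronic energy at B3LYP-D3(BJ)/def2-SVP in the gas phase stands at 13.6 kcal/mol above the complex of the two partners; C6-C4 is 3.15 Å long (bond order 0.02), C7-C2 is 2.39 Å long (0.10).

Where does the transition state lie? The transition state comes at 28% of the stretch of the path in which the bonds change. The blind forecast that the transition state would be central does not hold: judged by how far the bond changes have come at the transition state, 34% on average (under 40% early, over 60% late), the transition state is early; the per cent of the stretch says where it lies on the way, which is another measure.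

How high is that saddle point? The calculation finds a barrier in electronic energy above the complex of the two partners at ωB97M-V/def2-TZVP//B3LYP-D3(BJ)/def2-SVP in the gas phase that comes to 29.1 kcal/mol. Beside it stands a barrier in electronic energy above the complex of the two partners at B3LYP-D3(BJ)/def2-SVP in the gas phase that comes to 24.8 kcal/mol. The blind forecast of 19.0 kcal/mol for the barrier in electronic energy above the complex of the two partners at B3LYP-D3(BJ)/def2-SVP in the gas phase lies 5.8 kcal/mol under the calculated value.

Do the two bonds change together or one after the other? The blind forecast that C7-C2 would change before C6-C4 along the path holds: along the path C7-C2 changes before C6-C4. C7-C2 is half changed at 25% of the stretch of the path in which the bonds change, and C6-C4 is half changed at 67% of that stretch. As for the form of the path, the blind forecast that the path would run in two stages does not hold: along the path the bonds change in one stage.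

C6-C4 is the bond to look at now: 76% into the stretch of the path in which the bonds change, the electronic energy at B3LYP-D3(BJ)/def2-SVP in the gas phase stands at 5.0 kcal/mol above the complex of the two partners; C6-C4 is 2.11 Å long (bond order 0.58), C7-C2 is 1.55 Å long (0.92).

The point at 76% of that stretch is not the path's end: its energy stands 39.7 kcal/mol above the minimum at the product end of the path. The calculation gives a -34.7 kcal/mol reaction energy in electronic energy between the minima at the two ends of the path at B3LYP-D3(BJ)/def2-SVP in the gas phase.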